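What could the forecaster see? It had the drawing and the bonds marked as changing: `COC(=O)[C:1](C#N)=[N+:7]=[N-:2].O=C(C(F)(F)F)[CH:3]=[CH2:6]>>COC(=O)[C@@:1]1(C#N)[N:7]=[N:2][C@H:3](C(=O)C(F)(F)F)[CH2:6]1`. No barrier, no distance and no charge from the calculation lay before it. The step drawn here, read from left to right, is a 1,3-dipolar cycloaddition of a diazo compound to an alkene. Partner A is `COC(=O)[C:1](C#N)=[N+:7]=[N-:2]`, which bears C1, N2 and N7, and partner B is `[CH2:6]=[CH:3]C(=O)C(F)(F)F`, which bears C3 and C6.

What can be read off the drawing with certainty? C1 carries an ester group and a cyano group, and it is bonded to N7, which is bonded to N2. C3 carries the trifluoroacetyl group, and C6 is the methylene end of the double bond. C1-C6 forms and N2-C3 forms, while C1-N7 drops to a single bond and C6-C3 drops to a single bond. The product is a five-membered ring. That ring holds a double bond between N7 and N2.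

What can be inferred beyond the drawing? The forecaster reasoned that the ester and cyano groups would pull electron density away from C1. It thought the trifluoroacetyl group would make C6 the electrophilic end of a strong acceptor. The forecaster judged that both partners would be electron-poor, and it concluded that this mismatch should raise the barrier. And the distances? The forecaster expected C1-C6 to be noticeably the shorter forming bond at the transition state. It reasoned that N2-C3 would have to reach the carbon bearing the acyl group, and it expected that bond to stay longer. And the look of the transition state? The forecaster concluded that it should lie on the early side of the path, since both forming bonds should still be long beside their final single-bond lengths.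

Each of these claims now needs its number, starting with the climb. A barrier needs its terms fixed: unless something else is named, barriers are counted from the separated molecules and given in electronic energy, in the gas phase, at ωB97M-V/def2-TZVP//B3LYP-D3(BJ)/def2-SVP. Does the medium matter? Going from the gas phase to a conductor-like polarizable continuum model of acetonitrile at B3LYP-D3(BJ)/def2-SVP, in electronic energy, moves the barrier, counted from the separated molecules, by 0.3 kcal/mol: the two values count as about the same. And how much hangs on the method? Keeping the structures of the saddle point and of the minima on both sides as B3LYP-D3(BJ)/def2-SVP gave them, the barrier in electronic energy above the separated molecules in the gas phase is 12.5 kcal/mol at B3LYP-D3(BJ)/def2-SVP, 16.0 kcal/mol at B3LYP-D3(BJ)/def2-TZVP, 14.1 kcal/mol at PBE0-D3(BJ)/def2-TZVP, 16.2 kcal/mol at ωB97X-D/def2-SVP and 17.2 kcal/mol at ωB97M-V/def2-TZVP. The blind forecast of 15.0 kcal/mol for the barrier in electronic energy above the separated molecules at ωB97M-V/def2-TZVP//B3LYP-D3(BJ)/def2-SVP in the gas phase lies 2.2 kcal/mol under the calculated value.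

What is the balance of the whole step? For the two sides the calculation has a -24.9 kcal/mol reaction energy in electronic energy between the separate, relaxed molecules of the two sides at ωB97M-V/def2-TZVP//B3LYP-D3(BJ)/def2-SVP in the gas phase. Is the structure at the top a true saddle point, and how many stages does the path have? The optimised structure has a single imaginary frequency of 433i cm-1, and the path runs in one stage.

How far apart do the reacting atoms stand there? The first distance to check is a C1-C6 distance of 2.09 Å at the transition state. The forecast of 2.25 Å for C1-C6 is 0.16 Å longer than the calculated value. The other forming bond shows an N2-C3 distance of 2.27 Å. The forecast of 2.55 Å for N2-C3 is 0.28 Å longer than the calculated value. And in the finished ring? The path ends with a C1-C6 distance of 1.54 Å at the product end of the path and an N2-C3 distance of 1.50 Å.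

What does it cost the two molecules to reach their shapes at the saddle point? The electronic distortion energy of partner B at B3LYP-D3(BJ)/def2-SVP in the gas phase, 8.3 kcal/mol, is smaller than that of partner A, 24.4 kcal/mol. Against that stands an electronic interaction energy of -20.3 kcal/mol between the two distorted partners at the transition state at B3LYP-D3(BJ)/def2-SVP in the gas phase.

Distances are one measure, and the bonding itself is another, defined this way: the charges are IAO charges and the bond orders are of Wiberg's kind, in the IAO basis, at B3LYP-D3(BJ)/def2-SVP. How far have the two forming bonds come at the saddle point? The computed structure has a C1-C6 bond order of 0.44 at the transition state and an N2-C3 bond order of 0.30. C1-C6 stands at 46% of its change in bond order, and N2-C3 stands at 31% of its change in bond order. On average the two forming bonds stand at 38% of their change in bond order. One figure for the pair is a synchronicity of 0.81 at the transition state. The blind forecast that the transition state would be early holds: this is an early transition state.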